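Question: in the step `Fc1ccccc1[C:9]#[CH:7].C[S:2][OH:5]>>C[S@:2](/[CH:7]=[CH:9]/c1ccccc1F)=[O:5]`, which bonds change, what sits at the reacting atoms, and what barrier does the step carry?

The bonds to be made are C9-H5 and C7-S2, and the bond to be broken is O5-H5. As drawn, from left to right, this step is a syn addition of a sulfenic acid to an alkyne over five centres, giving the vinyl sulfoxide. The alkyne `[CH:7]#[C:9]c1ccccc1F` is terminal: C7 carries a hydrogen, and C9 carries an aromatic ring with a fluorine ortho to C9. The sulfenic acid `C[S:2][OH:5]` has a methyl group and O5 on S2, and H5 on O5. H5 goes to C9, the alkyne carbon that bears the ring, while S2 takes the terminal carbon C7. The C9-C7 triple bond becomes a double bond. In the product `C[S@@:2](=[O:5])/[CH:7]=[CH:9]/c1ccccc1F`, S2 and the ring stand trans across that double bond, and H5 stands on the same side as S2. O5 now bears no hydrogen and is drawn doubly bonded to S2, which is a stereocentre carrying the methyl group, O5 and C7.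

Geometries from B3LYP-D3(BJ)/def2-SVP; on them electronic energies in the gas phase, barriers from the separated molecules. 8.8 kcal/mol at B3LYP-D3(BJ)/def2-SVP, 10.8 kcal/mol at B3LYP-D3(BJ)/def2-TZVP: this step's barrier moves by +2.0 kcal/mol between the two. In its class 338 steps are computed alike, median move +1.7 kcal/mol; eight of ten are found in the span from +1.2 kcal/mol to +2.8 kcal/mol: this step lies inside that span. Take what B3LYP-D3(BJ)/def2-SVP gives for the barrier of a next step computed alike, add the class's median, and the result estimates the B3LYP-D3(BJ)/def2-TZVP barrier within an allowance of 1.1 kcal/mol: of the steps counted, eight of ten or more bear that out. The bare distance between this step's two barriers is 2.0 kcal/mol; the sum with the median is 10.5 kcal/mol, 0.3 kcal/mol the distance left: within the allowance. This step belongs to the 338 steps counted.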